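In `C[C:5](C)([NH:2][C:6]#[C:4]N)[CH3:8]` the carbon C5 carries three methyl groups, one of them C8, and is bonded to the nitrogen N2. N2 bears one hydrogen and is joined to C6, which is triply bonded to C4; C4 in turn holds an amino group. The product as drawn, `C[C-:5](C)/[NH+:2]=[C-:6]\[C:4](=[NH2+])[CH3:8]`, has the methyl carbon C8 on C4. Two things can thus be read off directly: C5-C8 breaks and C8-C4 forms, so a methyl group passes from the end of the chain C5, N2, C6, C4 where it started to the other end. In the drawing of the product C5 and C6 carry formal negative charges, while N2 and the nitrogen on C4 carry formal positive ones. The triple bond C6-C4 drops to a single bond in the drawing, N2-C6 rises to a double bond, and C4 is now doubly bonded to its nitrogen.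

The saddle point of this methyl shift and the minima on both sides of it were optimised at B3LYP-D3(BJ)/def2-SVP; the two other levels considered are single points on those geometries. What remains open is a matter of numbers. How high is the barrier of such a step, and by how much does the value differ when the energy is taken at another level?

The convention comes before any energy: the level is B3LYP-D3(BJ)/def2-SVP in the gas phase and the energies are given in electronic energy, unless something else is named; a barrier is counted from the minimum at the reactant end of the path. The differences are treated ahead of the absolute values. For this saddle point, going from B3LYP-D3(BJ)/def2-SVP to M06-2X/def2-TZVP//B3LYP-D3(BJ)/def2-SVP, in electronic energy in the gas phase, raises the barrier, counted from the minimum at the reactant end of the path, by 7.9 kcal/mol. With the third level in place of the second, going from B3LYP-D3(BJ)/def2-SVP to ωB97M-V/def2-TZVP//B3LYP-D3(BJ)/def2-SVP, in electronic energy in the gas phase, raises the barrier, counted from the minimum at the reactant end of the path, by 5.7 kcal/mol.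

As for the absolute values, in that order of levels, the barrier in electronic energy above the minimum at the reactant end of the path in the gas phase, always with the saddle point and the minima on both sides as optimised at B3LYP-D3(BJ)/def2-SVP, comes to 74.8 kcal/mol at B3LYP-D3(BJ)/def2-SVP, 82.7 kcal/mol at M06-2X/def2-TZVP and 80.5 kcal/mol at ωB97M-V/def2-TZVP.

The reaction energies form a separate matter. The calculation finds a reaction energy of 15.7 kcal/mol in electronic energy between the minima at the two ends of the path at B3LYP-D3(BJ)/def2-SVP in the gas phase. The first set of single points yields a reaction energy of 22.3 kcal/mol in electronic energy between the minima at the two ends of the path at M06-2X/def2-TZVP//B3LYP-D3(BJ)/def2-SVP in the gas phase. The remaining set comes out with a reaction energy of 21.3 kcal/mol in electronic energy between the minima at the two ends of the path at ωB97M-V/def2-TZVP//B3LYP-D3(BJ)/def2-SVP in the gas phase.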